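`CC(=O)O[CH:4]=[CH2:9].O=[N+]([O-])c1cccc([C:3](=[O:10])[O:8][OH:5])c1`

Look at one position in this reaction: the group on C3, the carbonyl carbon of a peroxy acid. Four groups are tried there: 3-nitrophenyl, pentafluorophenyl, 3-cyanophenyl and 3,5-difluorophenyl. Everything else stays the same from member to member. Write the reaction down for the 3-nitrophenyl member: `CC(=O)O[CH:4]=[CH2:9].O=[N+]([O-])c1cccc([C:3](=[O:10])[O:8][OH:5])c1>>CC(=O)O[C@H:4]1[CH2:9][O:5]1.O=[N+]([O-])c1cccc([C:3]([OH:10])=[O:8])c1`. The other three peroxy acids are `O=C(OO)c1c(F)c(F)c(F)c(F)c1F`, `N#Cc1cccc(C(=O)OO)c1` and `O=C(OO)c1cc(F)cc(F)c1`, in the order of the names above, and each of them meets the same ester, `C=COC(C)=O`.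

What do you see in every member? Read the labels with me. The ester carries its double bond between C4 and C9. C4 holds a hydrogen and the ester oxygen, and C9 is a methylene end, with two hydrogens. On the acid side, C3 carries the doubly bonded O10 and the singly bonded O8, O8 is joined to O5, and O5 carries H5.

Which bonds must change? C9-O5 forms and C4-O5 forms, so O5 leaves the acid and bridges the two carbons. O5-O8 breaks and O5-H5 breaks, while H5-O10 forms. C9-C4 drops to a single bond. O8-C3 rises to a double bond and C3-O10 drops to a single bond. You see that the two oxygens on C3 trade places as drawn: O10 starts as the doubly bonded one and ends up carrying the hydrogen, and O8 starts in the link to O5 and ends up doubly bonded. What comes out? The ester now holds a three-membered ring of two carbons and one oxygen, `CC(=O)O[C@H]1CO1`, and the acid partner has become the carboxylic acid `O=C(O)c1cccc([N+](=O)[O-])c1`.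

Now, what differs? Only the substituents on the benzene ring attached to C3. The ring itself stands between them and the reacting atoms, and in all four members the atoms that react carry the same labels. In the 3-nitrophenyl and the 3-cyanophenyl members one group sits on the ring, at a meta position counted from the ring carbon that holds C3. The 3,5-difluorophenyl member has a fluorine at both meta positions. Those three form one group as drawn: the two ring positions next to the carbon that holds C3 carry hydrogen. The pentafluorophenyl member forms a group of its own: all five free ring positions hold fluorine, the two next to that carbon among them.

What is open, then? How high is the barrier in each member? What else changes from member to member? And what does the saddle point look like?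

Start with the energies. Unless something else is named, an energy here is an electronic energy at ωB97M-V/def2-TZVP on geometries from B3LYP-D3(BJ)/def2-SVP in the gas phase, and a barrier is counted from the separated molecules. The calculation gives a barrier of 20.9 kcal/mol in electronic energy above the separated molecules at ωB97M-V/def2-TZVP//B3LYP-D3(BJ)/def2-SVP in the gas phase for the 3-nitrophenyl member. How do the other members stand beside one another? The barrier in electronic energy above the separated molecules at ωB97M-V/def2-TZVP//B3LYP-D3(BJ)/def2-SVP in the gas phase for the pentafluorophenyl member, 19.9 kcal/mol, is lower than that for the 3-cyanophenyl member, 21.1 kcal/mol. Next to that pair, the barrier in electronic energy above the separated molecules at ωB97M-V/def2-TZVP//B3LYP-D3(BJ)/def2-SVP in the gas phase for the 3-cyanophenyl member, 21.1 kcal/mol, and that for the 3,5-difluorophenyl member, 21.6 kcal/mol, are about the same. Across all four members you have a range of 1.7 kcal/mol between the lowest and the highest value of the barrier in electronic energy above the separated molecules at ωB97M-V/def2-TZVP//B3LYP-D3(BJ)/def2-SVP in the gas phase in the series. The energies that come with the optimisation itself span a range of 1.7 kcal/mol between the lowest and the highest value of the barrier in electronic energy above the separated molecules at B3LYP-D3(BJ)/def2-SVP in the gas phase in the series.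

Which other quantity changes from member to member? Take one at a time, and begin with the reaction energies. In rising order of the reaction energy in electronic energy between the separate, relaxed molecules of the two sides at ωB97M-V/def2-TZVP//B3LYP-D3(BJ)/def2-SVP in the gas phase: the 3-nitrophenyl member, -52.0 kcal/mol, and the 3-cyanophenyl member, -51.9 kcal/mol, and the pentafluorophenyl member, -51.8 kcal/mol, and the 3,5-difluorophenyl member, -51.6 kcal/mol, about the same.

Now go to the saddle point, and keep the drawn structures in mind. Five bonds form or break, and each has a distance you can ask about. Are the two new bonds to O5 alike, given that C4 and C9 carry different groups? Where does H5 stand? The saddle point shows 2.04 Å for C9-O5 and 2.21 Å for C4-O5 and 1.69 Å for H5-O10 and 1.00 Å for O5-H5 and 1.83 Å for O5-O8 at the transition state of the 3-nitrophenyl member. Beside it stands 2.07 Å for C9-O5 and 2.21 Å for C4-O5 and 1.71 Å for H5-O10 and 1.00 Å for O5-H5 and 1.82 Å for O5-O8 at the transition state of the pentafluorophenyl member. Then comes 2.04 Å for C9-O5 and 2.20 Å for C4-O5 and 1.69 Å for H5-O10 and 1.00 Å for O5-H5 and 1.83 Å for O5-O8 at the transition state of the 3-cyanophenyl member. The remaining set is 2.04 Å for C9-O5 and 2.18 Å for C4-O5 and 1.68 Å for H5-O10 and 1.00 Å for O5-H5 and 1.83 Å for O5-O8 at the transition state of the 3,5-difluorophenyl member.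

Distances are one measure, and bond orders are another. The bond orders are of Wiberg's kind, in the IAO basis, at B3LYP-D3(BJ)/def2-SVP. Where on the path does the saddle point stand? The transition state is early in all four members.

Follow one bond through the series, the link between the two oxygens. O5-O8 has covered 47% of the way to its product bond order at the transition state of the 3-nitrophenyl member. Along the series, O5-O8 has covered 46% of the way to its product bond order at the transition state of the pentafluorophenyl member. Then O5-O8 has covered 47% of the way to its product bond order at the transition state of the 3-cyanophenyl member. And O5-O8 has covered 48% of the way to its product bond order at the transition state of the 3,5-difluorophenyl member.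

What about the new carbon-oxygen bonds? Stay with the 3-nitrophenyl member for a moment. C9-O5 has covered 36% of the way to its product bond order at the transition state of the 3-nitrophenyl member, and C4-O5 has covered 22% of the way to its product bond order. Set the breaking link beside the bond to C4: at the transition state of the 3-nitrophenyl member, O5-O8 is further along than C4-O5.

And the hydrogen? H5 has to leave O5 and reach O10. O5-H5 has covered 6% of the way to its product bond order at the transition state of the 3-nitrophenyl member, and H5-O10 has covered 8% of the way to its product bond order. Are those two bonds in balance? At the transition state of the 3-nitrophenyl member, H5-O10 and O5-H5 are about equally far along. How does the link between the oxygens compare with them? At the transition state of the 3-nitrophenyl member, O5-H5 is less advanced than O5-O8. Then, for the bond that H5 is forming, at the transition state of the 3-nitrophenyl member, O5-O8 is further along than H5-O10.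

Now set C4-O5 beside H5-O10 in the remaining fluorinated cases. At the transition state of the pentafluorophenyl member, C4-O5 is further along than H5-O10, and at the transition state of the 3,5-difluorophenyl member, C4-O5 is further along than H5-O10.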